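In `C[C@@:1]([N+](=O)[O-])([CH2:3][CH:9]=[CH2:8])[CH:6]=[CH2:2]` the carbon C1 carries four different groups: a methyl group, a nitro group, a vinyl group that begins at C6 and ends at C2, and an allyl group that begins at C3 and runs through C9 to the terminal C8. Two terminal alkenes thus hang from one quaternary carbon, and the nitro group sits directly on the atom where the allyl chain is attached.

Which bonds must change to reach `C/[C:1]([N+](=O)[O-])=[CH:6]/[CH2:2][CH2:8][CH:9]=[CH2:3]`? C8-C2 forms between the two alkene ends, and C3-C1 breaks. C1-C6 rises to a double bond and C6-C2 drops to a single bond. C9-C3 rises to a double bond and C8-C9 drops to a single bond. The nitro group and the methyl group stay on C1, which in the product is an alkene carbon.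

What shape do the reacting atoms take at the saddle point? C1, C6, C2, C8, C9 and C3 form a ring of six atoms there, and the optimised structure has it as a boat.

How high is the saddle point, and where does the product lie? One convention has to be set down for the energies: what follows is electronic energy at B3LYP-D3(BJ)/def2-SVP in the gas phase wherever nothing else is named, with each barrier counted from the reactant at its lowest located minimum. The geometry's own level yields a barrier in electronic energy above the reactant at its lowest located minimum at B3LYP-D3(BJ)/def2-SVP in the gas phase that comes to 36.7 kcal/mol. For the product side it returns a reaction energy in electronic energy between the separate, relaxed molecules of the two sides at B3LYP-D3(BJ)/def2-SVP in the gas phase that comes to -1.4 kcal/mol.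

What does the other basis set in the same family of names do with these geometries? A single point leads to a barrier in electronic energy above the reactant at its lowest located minimum at B3LYP-D3(BJ)/6-31G(d)//B3LYP-D3(BJ)/def2-SVP in the gas phase that comes to 36.0 kcal/mol. As for the shift, set against B3LYP-D3(BJ)/def2-SVP, B3LYP-D3(BJ)/6-31G(d)//B3LYP-D3(BJ)/def2-SVP moves the barrier, counted from the reactant at its lowest located minimum, by 0.7 kcal/mol, which counts as about the same, both in electronic energy in the gas phase. The two sides are separated by a reaction energy in electronic energy between the separate, relaxed molecules of the two sides at B3LYP-D3(BJ)/6-31G(d)//B3LYP-D3(BJ)/def2-SVP in the gas phase that comes to -2.0 kcal/mol.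

What comes out at the next pair of levels? The first of them has a barrier in electronic energy above the reactant at its lowest located minimum at M06-2X/6-31G(d)//B3LYP-D3(BJ)/def2-SVP in the gas phase that comes to 43.7 kcal/mol. Here set against B3LYP-D3(BJ)/def2-SVP, M06-2X/6-31G(d)//B3LYP-D3(BJ)/def2-SVP raises the barrier, counted from the reactant at its lowest located minimum, by 7.0 kcal/mol, both in electronic energy in the gas phase. Its companion number is a reaction energy in electronic energy between the separate, relaxed molecules of the two sides at M06-2X/6-31G(d)//B3LYP-D3(BJ)/def2-SVP in the gas phase that comes to 0.0 kcal/mol.

And the second of the pair? The saddle point stands at a barrier in electronic energy above the reactant at its lowest located minimum at M06-2X/6-311+G(d,p)//B3LYP-D3(BJ)/def2-SVP in the gas phase that comes to 44.1 kcal/mol. In this case set against B3LYP-D3(BJ)/def2-SVP, M06-2X/6-311+G(d,p)//B3LYP-D3(BJ)/def2-SVP raises the barrier, counted from the reactant at its lowest located minimum, by 7.4 kcal/mol, both in electronic energy in the gas phase. Between reactant and product there is a reaction energy in electronic energy between the separate, relaxed molecules of the two sides at M06-2X/6-311+G(d,p)//B3LYP-D3(BJ)/def2-SVP in the gas phase that comes to 1.7 kcal/mol.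

One level remains. The single point there has a barrier in electronic energy above the reactant at its lowest located minimum at ωB97X-D/6-311+G(d,p)//B3LYP-D3(BJ)/def2-SVP in the gas phase that comes to 45.9 kcal/mol. For this one, set against B3LYP-D3(BJ)/def2-SVP, ωB97X-D/6-311+G(d,p)//B3LYP-D3(BJ)/def2-SVP raises the barrier, counted from the reactant at its lowest located minimum, by 9.2 kcal/mol, both in electronic energy in the gas phase. The product side comes with a reaction energy in electronic energy between the separate, relaxed molecules of the two sides at ωB97X-D/6-311+G(d,p)//B3LYP-D3(BJ)/def2-SVP in the gas phase that comes to 0.3 kcal/mol.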